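`CC(=O)[C:3]1=[CH:6][C@H:5](C)[S:8](=O)(=O)[CH2:7]1>>CC(=O)[C:3](/[CH:6]=[CH:5]/C)=[CH2:7].O=[S:8]=O`

`C[C@H:5]1[CH:6]=[C:3](c2ccncc2)[CH2:7][S:8]1(=O)=O>>C/[CH:5]=[CH:6]/[C:3](c1ccncc1)=[CH2:7].O=[S:8]=O`

The pair shown is made of two reactions of a single class: from left to right as drawn, a cheletropic loss of sulfur dioxide from a 3-sulfolene to a diene each time.

One group is swapped between the two structures: the acetyl member carries an acetyl group on C3, and the 4-pyridyl member carries a 4-pyridyl group there, attached through the ring carbon opposite the nitrogen. The bond changes are the same for both members, so I note them once. Left-hand side: one molecule, a five-membered ring of S8, C5, C6, C3 and C7, with S8 bonded to both C5 and C7 and a double bond between C3 and C6. Right-hand side: two separate molecules, the open-chain diene and sulfur dioxide, which is S8 with its two oxygens. C5-S8 and C7-S8 are gone, so the ring is open. C5-C6 rises to a double bond, drawn trans. C3-C7 rises to a double bond. C6-C3 drops to a single bond and links the two double bonds. Now the group. On the left-hand side it sits on C3, an atom whose bonds change, bonded to C6 and C7, with C7 between it and S8. On the right-hand side it sits on C3 again, the inner diene carbon joined to C6 and C7.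

The four numbers rest on the structures optimised at B3LYP-D3(BJ)/def2-SVP; a difference of 1.0 kcal/mol or less is too close to call; above that, the lower reaction energy is the more negative or less positive one; one definition serves both members: right-hand side less left-hand side, taken between the separate, relaxed molecules of the two sides; the reaction energies compared are electronic ones, for the gas phase.

At M06-2X/def2-TZVP, 19.4 kcal/mol is computed as the reaction energy of the acetyl member, 17.2 kcal/mol as that of the 4-pyridyl member; the two differ by 2.2 kcal/mol, with the 4-pyridyl member the lower.

The acetyl member has a reaction energy of 20.2 kcal/mol at ωB97M-V/def2-TZVP, the 4-pyridyl member one of 17.7 kcal/mol: the 4-pyridyl member is lower in reaction energy by 2.5 kcal/mol.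

Run the 4-pyridyl member's reaction forwards and the acetyl member's backwards, on paper: the energy of that exchange is the 4-pyridyl member's reaction energy less the acetyl member's.

Between M06-2X/def2-TZVP and ωB97M-V/def2-TZVP the shifts in reaction energy are +0.8 kcal/mol for the acetyl member, +0.5 kcal/mol for the 4-pyridyl member: the difference goes from -2.2 kcal/mol to -2.5 kcal/mol, a change of 0.3 kcal/mol.

For this class the count runs over 397 pairs, which draw on 293 reactions: 0.2 kcal/mol is the median size of a difference's change, 0.9 kcal/mol that of a reaction energy's shift; in eight pairs out of ten the change is 0.5 kcal/mol or less; a lower member can be named at M06-2X/def2-TZVP in 300 pairs: at ωB97M-V/def2-TZVP the same member is lower in 285, the other in none, and the call is too close in 15; this pair was itself counted.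

Looking ahead to the next pair of this class, the difference at M06-2X/def2-TZVP is kept as the estimate at ωB97M-V/def2-TZVP, with 0.5 kcal/mol either way covering eight cases out of ten; of the 300 ranked pairs the ranking survives in 285; the 0.2 kcal/mol of a difference compares with 0.9 kcal/mol for a reaction energy on its own: at least double; the counts compare one setting with the other and give no verdict on either level.

This pair: a change of 0.3 kcal/mol in the difference, within the 0.5 kcal/mol that covers eight pairs in ten; at M06-2X/def2-TZVP as at ωB97M-V/def2-TZVP, the lower reaction energy belongs to the 4-pyridyl member.

How often such an estimate holds was counted on some computed cases of the class; for further cases it may hold less often.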